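`O=C1CC[N+:2](=[CH2:3])[N-:9]1.COB(OC)[CH:5]=[CH2:8]>>COB(OC)[C@@H:5]1[CH2:3][N:2]2CCC(=O)[N:9]2[CH2:8]1`

`O=C1CC[N+:2](=[CH2:3])[N-:9]1.CCC[CH:5]=[CH2:8]>>CCC[C@H:5]1[CH2:3][N:2]2CCC(=O)[N:9]2[CH2:8]1`

The two reactions drawn here belong to one class: read from left to right, each is a 1,3-dipolar cycloaddition of an azomethine imine to an alkene.

One change separates the two drawings: on C5 of the alkene, the dimethoxyboryl member has a boron atom bearing two methoxy groups, and the propyl member has an unbranched three-carbon chain. C5 is itself a reacting atom, and the changed group sits directly on this atom that gains a bond. C8, the other end of the alkene, is a bare methylene. The dipole is the same molecule in both reactions: a five-membered ring of N2, two methylene carbons, a carbonyl carbon and N9, with N2 and N9 bonded to each other. N2 carries the positive charge and a double bond out of the ring to the methylene carbon C3; N9 carries the negative charge and is bonded to the carbonyl carbon. Two bonds form, C3-C5 and N9-C8. C3-N2 drops to a single bond, and so does C5-C8. The products are neutral bicycles: the original ring stays, and a new five-membered ring of C3, C5, C8, N9 and N2 shares N2 and N9 with it. C5, now bonded to C3 and C8, keeps the group.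

The zero of both barriers is the separated molecules; one set of geometries, from B3LYP-D3(BJ)/def2-SVP, serves both levels; electronic energy and the gas phase apply to every barrier here; a gap is called only where it is larger than 1.0 kcal/mol. For the dimethoxyboryl member the barrier at M06-2X/def2-TZVP is 5.5 kcal/mol, for the propyl member it is 12.9 kcal/mol; between the two lies a gap of 7.4 kcal/mol, the dimethoxyboryl member being the lower. The dimethoxyboryl member comes to a barrier of 4.5 kcal/mol at ωB97M-V/def2-TZVP, the propyl member to one of 11.9 kcal/mol; the gap is 7.4 kcal/mol, and the lower barrier is the dimethoxyboryl member's. From M06-2X/def2-TZVP to ωB97M-V/def2-TZVP the dimethoxyboryl member's barrier moves by -1.0 kcal/mol and the propyl member's by -1.0 kcal/mol; the gap, the propyl member's barrier less the dimethoxyboryl member's, stays at +7.4 kcal/mol: unchanged to the tenth. Among 242 counted pairs that 267 reactions of the class form, the sizes of the moves have these medians: 0.7 kcal/mol for a barrier, 0.2 kcal/mol for a gap; for eight of ten gaps the move is 0.4 kcal/mol or less; of the 189 pairs whose gap is called at M06-2X/def2-TZVP, the order at ωB97M-V/def2-TZVP is the same in 182, the reverse in none and too close to call in 7; this pair is among those counted. With a further pair of the class in view, carry the gap over from M06-2X/def2-TZVP to ωB97M-V/def2-TZVP unchanged and allow 0.4 kcal/mol, which covers eight cases of ten; a single barrier is another matter: its median move, 0.7 kcal/mol, is at least twice the gap's, 0.2 kcal/mol; the 0.4 kcal/mol comes from the spread of the gaps' moves and says nothing of the error of either level. With 0.0 kcal/mol, the move of this pair's gap lies within the allowance of 0.4 kcal/mol; the dimethoxyboryl member has the lower barrier at M06-2X/def2-TZVP and at ωB97M-V/def2-TZVP alike: the order holds.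

How often such an estimate holds was counted on some computed cases of the class; for further cases it may hold less often.

Each member's transition state is the endo one; the exo paths are not compared here.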